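Only the drawn structures and the bonds that change were open to the forecaster, and no number of the calculation was. The reaction as drawn is `[CH2:4]=[NH+:9][CH2-:2].Fc1cccc([C:6]#[CH:1])c1>>Fc1cccc([C:6]2=[CH:1][CH2:4][NH:9][CH2:2]2)c1`. The step drawn here, read from left to right, is a 1,3-dipolar cycloaddition of an azomethine ylide to an alkyne. Partner A is `[CH2:4]=[NH+:9][CH2-:2]`, which bears C2, C4 and N9, and partner B is `[CH:1]#[C:6]c1cccc(F)c1`, which bears C1 and C6.

The drawing calls for two new bonds, C4-C1 and C2-C6. Partner A is drawn with C4 doubly bonded to N9 and with N9 singly bonded to C2. N9 carries the formal positive charge and C2 the formal negative one. In the product, N9 is singly bonded to both of these carbons. C1 and C6 are joined by a triple bond in partner B and by a double bond in the product. The new ring has five atoms, in the sequence C1, C4, N9, C2 and C6. The fluorinated aryl ring stays on C6, and C1 keeps its hydrogen.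

The forecaster reasoned that an unsubstituted partner A would be very nucleophilic at its carbon ends, so the electronic barrier should be small. It reasoned that the cost of bringing the two partners together would largely be paid in the complex. The forecaster argued that the two forming bonds should differ. The aryl ring on C6 was thought to stabilise developing radical or anionic character at that carbon. The forecaster concluded that C4 should come closer to C1 than C2 should come to C6. It assumed that the fluorine would slightly raise the electrophilicity of the alkyne and reinforce this asymmetry. The forecaster reasoned that a very reactive partner A and a strongly exergonic step should give an early transition state. It pictured long forming bonds, a nearly linear alkyne and a nearly planar partner A.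

For the energy of the step, energies are given in free energy (harmonic, 1 M) at ωB97M-V/def2-TZVP//B3LYP-D3(BJ)/def2-SVP in the gas phase and a barrier is counted from the complex of the two partners, unless something else is named. The calculation gives a barrier that comes to 6.0 kcal/mol in free energy (harmonic, 1 M) above the complex of the two partners at ωB97M-V/def2-TZVP//B3LYP-D3(BJ)/def2-SVP in the gas phase. The blind forecast of 9.0 kcal/mol for the barrier in free energy (harmonic, 1 M) above the complex of the two partners at ωB97M-V/def2-TZVP//B3LYP-D3(BJ)/def2-SVP in the gas phase turned out 3.0 kcal/mol too high. The step also carries a reaction energy that comes to -76.3 kcal/mol in free energy (harmonic, 1 M) between the minima at the two ends of the path at ωB97M-V/def2-TZVP//B3LYP-D3(BJ)/def2-SVP in the gas phase.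

What does it cost to bring each partner into its shape at the saddle point? The electronic distortion energy of partner A at B3LYP-D3(BJ)/def2-SVP in the gas phase, 3.7 kcal/mol, and that of partner B, 4.5 kcal/mol, are about the same. The partners in those shapes meet with an electronic interaction energy of -10.5 kcal/mol between the two distorted partners at the transition state at B3LYP-D3(BJ)/def2-SVP in the gas phase.

The frontier orbitals offer a further view of the pair, with the HOMO of partner A at -4.3 eV at B3LYP-D3(BJ)/def2-SVP and the LUMO of partner B at -1.3 eV at B3LYP-D3(BJ)/def2-SVP. The gap from the HOMO of partner A to the LUMO of partner B at B3LYP-D3(BJ)/def2-SVP, 3.0 eV, is smaller than the gap from the HOMO of partner B to the LUMO of partner A at B3LYP-D3(BJ)/def2-SVP, 6.8 eV. Charges are IAO charges and bond orders are Wiberg bond orders in the IAO basis, at B3LYP-D3(BJ)/def2-SVP. In the calculation, partner A has given up 0.17 e of charge at the transition state, and partner B has taken up 0.17 e of charge at the transition state.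

Now the geometry of the saddle point. The optimised structure has C4-C1 at 2.44 Å at the transition state. The forecast of 2.20 Å for C4-C1 turned out 0.24 Å too short. For the other new bond the same structure shows C2-C6 at 2.64 Å. The forecast of 2.45 Å for C2-C6 turned out 0.19 Å too short. The path ends with C4-C1 at 1.51 Å at the product end of the path and C2-C6 at 1.52 Å. Along the path the bonds change in one stage.

How far have the bonds come at the transition state? The computed values are C4-C1 with a bond order of 0.23 at the transition state and C2-C6 with a bond order of 0.14. Within the partners the same point has C4-N9 with a bond order of 1.34, C1-C6 with a bond order of 2.61 and N9-C2 with a bond order of 1.40. C4-C1 has made 19% of its change in bond order, and C2-C6 has made 12% of its change in bond order. The two forming bonds have made 16% of their change in bond order on average. The blind forecast that the transition state would be early holds: the transition state is early.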